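`[CoH:5]<-1(<-[C-:2]#[O+])(<-[P:3](C)(C)c2ccccc2)(<-[CH2:6]=[CH:4]1CNc1nc(c(s1)C(c1cc([N+](=O)[O-])ccc1)=O)N)<-[C-]#[O+]`

How high is the barrier for moving H5 from Co5 onto the alkene? We turn to the board and draw the step: `[CoH:5]<-1(<-[C-:2]#[O+])(<-[P:3](C)(C)c2ccccc2)(<-[CH2:6]=[CH:4]1CNc1nc(c(s1)C(c1cc([N+](=O)[O-])ccc1)=O)N)<-[C-]#[O+]>>[Co:5]([CH2:6][CH2:4]CNc1nc(c(s1)C(=O)c1cc(ccc1)[N+]([O-])=O)N)(<-[C-:2]#[O+])(<-[C-]#[O+])<-[P:3](c1ccccc1)(C)C`. Co5 carries H5 as a hydride and holds C6 and C4 side-on, and C4 bears a side chain that ends, through a secondary amine, in an aminothiazole with a nitrobenzoyl group. The ligands of Co5 at the start include dimethylphenylphosphine and two carbon monoxide ligands. The step is a hydride shift from cobalt to the inner carbon of a bound alkene. C4-H5 forms while Co5-H5 and Co5-C4 turn into an agostic contact. The source of both energies and geometries is the neural network potential OrbMol v2; OrbMol v2 was fitted to ωB97M-V/def2-TZVPD, and a small network taught at that level on similar steps corrected both geometries and energies. All three points were calculated as singlets.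

The forecaster had the drawing, the kind of step, the method and a note on the starting form, and no number. The forecaster reasoned that the phosphine made the metal rich in electrons, that the carbonyl ligands only partly offset this, and that the hydride and the alkene were therefore both held firmly. It judged that the alkene first had to turn into the plane holding Co5 and H5, and it counted that rotation as part of the barrier, with a little crowding from the phosphine at P3 beside H5. It expected the migration itself to be easy on cobalt, as H5 moves with an orbital that has no direction, and it settled on a moderate barrier. For the saddle point it pictured a compact arrangement with H5 bridging Co5 and C4, the hydrogen staying near the metal while the contact to carbon was still long, much like an agostic product already formed. It saw the end as an unsaturated alkyl with an open site, steadied by an agostic contact from the new bond or by weak contact with the side chain. It reasoned that the strong carbon-hydrogen bond and the metal-carbon bond gained were largely offset by the lost coordination, and it expected a step roughly thermoneutral, slightly downhill.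

Now we turn to the calculation. Gas-phase electronic energy is meant, measured from the first minimum. We find a saddle point 9.5 kcal/mol above the start. A single starting conformer underlies the barrier. For the barrier the guess came to 13.0 kcal/mol, 3.5 kcal/mol too high. The electronic energies include no zero-point energy, while a hydrogen moves in this step.

We take the moving hydrogen first. C4-H5 runs from 1.63 Å at the top of the barrier to 1.17 Å in the final form. On C4-H5 at the saddle point the forecaster named 1.58 Å, which is 0.05 Å too short. Co5-H5 passes from 1.46 Å in the starting form to 1.50 Å at the top of the barrier and to 1.74 Å in the final form. On Co5-H5 at the saddle the forecaster gave 1.53 Å, which is 0.03 Å too long.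

Next we sketch the frame around it. Co5-C4 goes from 2.04 Å in the starting form to 2.11 Å at the top of the barrier and to 2.22 Å in the final form. At the top of the barrier Co5-C6 is 2.06 Å, in the final form 1.96 Å. C4-C6 is 1.41 Å in the starting form, 1.41 Å at the top of the barrier and 1.50 Å in the final form. The angle C6-Co5-H5 measures 88° at the top of the barrier, and the angle Co5-H5-C4 is 85° at the top of the barrier. At the start the alkene lies across the line from Co5 to H5, and at the transition state it is still partly turned. At the start P3 stands beside H5 on Co5, and at the end it still stands beside H5. Co5-C2 is 1.81 Å in the starting form, 1.77 Å at the top of the barrier and 1.77 Å in the final form.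

We finish at the end of the step. The end lies 1.8 kcal/mol above the start. On end minus start the forecaster offered -3.0 kcal/mol, which is 4.8 kcal/mol too low. The drawing leaves it out, but at the end H5 and C4 are still held by Co5, an agostic contact. We also write down an activation barrier of 7.7 kcal/mol for the way back. We add these notes at the corner of the board. Forms with the ligands rearranged were not computed. No other reactive group of the molecule was tested. The drawing fixed which carbon ends on cobalt, and the calculation did not choose it.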